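`C[C:9]#[N+:2][CH2-:8].C[C:6]([N+](=O)[O-])=[CH2:7]>>C[C:9]1=[N:2][CH2:8][CH2:7][C@@:6]1(C)[N+](=O)[O-]`

`[CH:9]#[N+:2][CH2-:8].C[C:6]([N+](=O)[O-])=[CH2:7]>>C[C@:6]1([N+](=O)[O-])[CH:9]=[N:2][CH2:8][CH2:7]1`

The two reactions shown share their class: either one, taken from left to right as drawn, is a 1,3-dipolar cycloaddition of a nitrile ylide to an alkene.

The methyl member and the hydrogen member share one alkene on the left-hand side: C6 carries a nitro group and a methyl group and is double-bonded to the methylene carbon C7. The second molecule on the left-hand side of each member is a nitrile ylide, an open chain of C9, N2 and C8, with a positive formal charge on N2 and a negative formal charge on the methylene carbon C8. Its carbon-nitrogen bond at the C9 end is drawn triple. The right-hand side of each reaction is one molecule, a five-membered ring of C9, N2, C8, C7 and C6. Two bonds are new there: C9-C6 and C8-C7. C6-C7 drops to a single bond, the triple carbon-nitrogen bond is a double bond in the ring, and both formal charges of the chain are gone from N2 and C8. No link between two atoms is lost. The one group changed is the substituent on C9: a methyl group in the methyl member, a hydrogen atom in the hydrogen member. On both sides it sits directly on C9, an atom that gains a bond to C6.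

The four numbers rest on the structures optimised in the gas phase; reaction energies are ranked with their signs, the more negative being the lower, and not ranked at 1.0 kcal/mol or less apart; either member's reaction energy is a difference between the separate, relaxed molecules of the two sides: right-hand side less left-hand side; what is compared throughout is the electronic reaction energy at B3LYP-D3(BJ)/def2-SVP. The methyl member has a reaction energy of -72.5 kcal/mol in the gas phase, the hydrogen member one of -69.9 kcal/mol; the two differ by 2.6 kcal/mol, with the methyl member the lower. In a conductor-like polarizable continuum model of toluene, -71.9 kcal/mol is computed as the reaction energy of the methyl member, -69.4 kcal/mol as that of the hydrogen member: the methyl member is lower in reaction energy by 2.5 kcal/mol. Run the hydrogen member's reaction forwards and the methyl member's backwards, on paper: the energy of that exchange is the hydrogen member's reaction energy less the methyl member's. On going from the gas phase to the conductor-like model of toluene the reaction energy of the methyl member shifts by +0.6 kcal/mol, the one of the hydrogen member by +0.5 kcal/mol; with its sign, the difference is +2.6 kcal/mol before and +2.5 kcal/mol after the change, 0.1 kcal/mol apart. In this class, where 328 pairs of 315 reactions are counted, the median sizes are 0.3 kcal/mol for the shift of a reaction energy and 0.2 kcal/mol for the change of a difference; in eight pairs out of ten the change stays at 0.3 kcal/mol or less; of 225 pairs with a lower member in the gas phase, that member is still the lower in the conductor-like model of toluene in 220, the other one in none, and the call is too close in 5; this pair was itself counted for the class. If a pair is a new one of this class, no correction is applied: the difference in the gas phase is taken over in the conductor-like model of toluene, and eight times out of ten that misses by 0.3 kcal/mol or less; the lower member stays the lower in 220 of 225 pairs that can be ranked; single reaction energies are shifted more, but less than twice as much: 0.3 kcal/mol against 0.2 kcal/mol in the median; agreement between the two settings is counted; the accuracy of the continuum model is a separate matter. For this pair the rule is off by 0.1 kcal/mol, a miss within the 0.3 kcal/mol that covers eight pairs in ten; the methyl member stays the lower member, in the gas phase and in the conductor-like model of toluene.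

How often such an estimate holds was counted on some computed cases of the class; for further cases it may hold less often.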